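Of the two new bonds in this step, which one gets moving first? Start with what you can read off the drawing: `C[N-:7][N+:8]#[C:9]C1CCC1.CN(C)[C:6]#[N:1]>>CN(C)[c:6]1[n:7](C)[n:8][c:9](C2CCC2)[n:1]1`. As drawn, from left to right, this step is a 1,3-dipolar cycloaddition of a nitrile imine to a cyano group. Partner A is `C[N-:7][N+:8]#[C:9]C1CCC1`, which bears N7, N8 and C9, and partner B is `CN(C)[C:6]#[N:1]`, which bears N1 and C6.

Now connect the atoms. C9 carries the four-membered carbon ring and is bonded to N8, and N8 is bonded to N7, which carries a methyl group. In the other molecule, C6 carries the dimethylamino group and is joined to N1 by a triple bond. Two bonds form: C9-N1 and N7-C6. The product is a five-membered ring. That leaves you with some open questions. How far apart are the reacting atoms at the transition state? Which partner gives electrons? What does the climb cost?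

Go to the transition state. The optimised structure has 1.98 Å for C9-N1 and 2.52 Å for N7-C6 at the transition state. Set that beside the product, with a C9-N1 distance of 1.37 Å at the product end of the path and an N7-C6 distance of 1.36 Å.

The charges are IAO charges and the bond orders are of Wiberg's kind, in the IAO basis, at B3LYP-D3(BJ)/def2-SVP. How far has each new bond come? The saddle point shows a C9-N1 bond order of 0.35 at the transition state and an N7-C6 bond order of 0.13. C9-N1 has covered 27% of the way to its product bond order, and N7-C6 has covered 10% of the way to its product bond order. And the old multiple bonds? There you find a C9-N8 bond order of 1.99 and an N1-C6 bond order of 2.51. On average the two forming bonds stand at 19% of their change in bond order, and the transition state is early. What about the sequence? Along the path C9-N1 changes before N7-C6, and the path has a single stage.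

Which partner gives electrons? Partner B has given up 0.11 e of charge at the transition state, and partner A has taken up 0.11 e of charge at the transition state.

What does it cost to bend each partner into shape? What follows is electronic energy at ωB97M-V/def2-TZVP on geometries from B3LYP-D3(BJ)/def2-SVP in the gas phase, with each barrier counted from the separated molecules, wherever nothing else is named. The electronic distortion energy of partner A at B3LYP-D3(BJ)/def2-SVP in the gas phase, 18.6 kcal/mol, is larger than that of partner B, 2.4 kcal/mol. Set against that cost, the calculation has an electronic interaction energy of -19.8 kcal/mol between the two distorted partners at the transition state at B3LYP-D3(BJ)/def2-SVP in the gas phase.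

How high is the climb, then? You are looking at a barrier of 4.1 kcal/mol in electronic energy above the separated molecules at ωB97M-V/def2-TZVP//B3LYP-D3(BJ)/def2-SVP in the gas phase. And where does the step end? It ends with a -91.4 kcal/mol reaction energy in electronic energy between the separate, relaxed molecules of the two sides at ωB97M-V/def2-TZVP//B3LYP-D3(BJ)/def2-SVP in the gas phase.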